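Let us start with what the forecaster had in front of it: the two structures, the bonds that change, the level, the medium and the question. It had no number from the calculation, neither an energy nor a distance. We put the same drawing on the board: `O=C1CC[N+:2](=[CH2:5])[N-:4]1.C[C:1]#[C:7]C=O>>C[C:1]1=[C:7](C=O)[N:4]2C(=O)CC[N:2]2[CH2:5]1`. The step drawn here, read from left to right, is a 1,3-dipolar cycloaddition of an azomethine imine to an alkyne. Partner A is `[CH2:5]=[N+:2]1CCC(=O)[N-:4]1`, which bears N2, N4 and C5, and partner B is `C[C:1]#[C:7]C=O`, which bears C1 and C7.

We read the drawing slowly. Partner A is a five-membered ring with two adjacent nitrogens and a carbonyl group. A methylene end, C5, hangs from N2 by a double bond, and N4 carries the negative charge next to the carbonyl carbon. Partner B is a short chain: a methyl group on C1, the triple bond from C1 to C7, and an aldehyde group on C7. C5-C1 forms and N4-C7 forms, and the new ring holds C1, C7, N4, N2 and C5. C5-N2 drops to a single bond, and C1-C7 drops from a triple to a double bond.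

What would somebody reason from this drawing? The forecaster pictured partner A pushing electron density into partner B. The forecaster mistook C5 for the end of the dipole with the most nucleophilic character, which in an azomethine imine is the terminal nitrogen, here N4. C1 should be the carbon that accepts this density, because the developing negative charge would then sit beside the aldehyde group on C7. The forecaster concluded that C5-C1 would drive the step and that N4-C7 would trail it. It expected a short forming distance for C5-C1 and a noticeably longer one for N4-C7. The forecaster expected a central transition state, skewed toward C5-C1. The methyl group on C1 should raise the barrier somewhat. The aldehyde group and the ring that locks the dipole should pull the other way. The forecaster guessed one figure for the free-energy barrier above the complex of the two partners.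

Now to the computed saddle point, and to the bond at the methylene end. The optimised structure has C5-C1 at 2.01 Å at the transition state. The forecast of 2.15 Å for C5-C1 came out 0.14 Å too long, which counts as a hit. At the nitrogen end of the dipole we find N4-C7 at 2.63 Å. The forecast of 2.50 Å for N4-C7 came out 0.13 Å too short, which counts as a hit. For scale, the closed ring has C5-C1 at 1.51 Å at the product end of the path and N4-C7 at 1.40 Å.

We turn from distances to bonding. The bond orders are of Wiberg's kind, in the IAO basis and the charges are IAO charges, at B3LYP-D3(BJ)/def2-SVP. The two new bonds show a C5-C1 bond order of 0.44 at the transition state and an N4-C7 bond order of 0.15. The two old multiple bonds carry a C5-N2 bond order of 1.32 and a C1-C7 bond order of 2.35. C5-C1 stands at 43% of its change in bond order, and N4-C7 stands at 14% of its change in bond order. On average the two forming bonds stand at 28% of their change in bond order. The blind forecast that the transition state would be central does not hold: this is an early transition state. Along the path the bonds change in one stage, and along the path C5-C1 changes before N4-C7.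

What about the charge between the partners? Partner A has given up 0.16 e of charge at the transition state, and partner B has taken up 0.16 e of charge at the transition state. On the alkyne side we set 0.03 e on C1 at the reactant end of the path beside -0.03 e on C1 at the transition state. On the dipole side we set -0.35 e on N4 at the reactant end of the path beside -0.28 e on N4 at the transition state. The orbitals of the two partners come next. The gap from the HOMO of partner A to the LUMO of partner B at B3LYP-D3(BJ)/def2-SVP, 4.4 eV, is smaller than the gap from the HOMO of partner B to the LUMO of partner A at B3LYP-D3(BJ)/def2-SVP, 5.7 eV.

That leaves the energy of the step. Here the level is B3LYP-D3(BJ)/def2-TZVP//B3LYP-D3(BJ)/def2-SVP in the gas phase, energies are told in free energy (harmonic, 1 M) and a barrier is measured from the complex of the two partners, save where something else is named. Over the whole step the calculation gives a reaction energy that comes to -31.7 kcal/mol between the minima at the two ends of the path, in free energy (harmonic, 1 M) at B3LYP-D3(BJ)/def2-TZVP//B3LYP-D3(BJ)/def2-SVP in the gas phase. The climb to the saddle point is a barrier that comes to 19.0 kcal/mol above the complex of the two partners, in free energy (harmonic, 1 M) at B3LYP-D3(BJ)/def2-TZVP//B3LYP-D3(BJ)/def2-SVP in the gas phase. The blind forecast of 18.0 kcal/mol for the barrier in free energy (harmonic, 1 M) above the complex of the two partners at B3LYP-D3(BJ)/def2-TZVP//B3LYP-D3(BJ)/def2-SVP in the gas phase came out 1.0 kcal/mol too low, which counts as a hit.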